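`Clc1ccc([C:7]#[N+:2][S-:9])cc1.CCO[C:1]#[CH:6]>>CCO[c:1]1[s:9][n:2][c:7](-c2ccc(Cl)cc2)[cH:6]1`

`Clc1ccc([C:7]#[N+:2][S-:9])cc1.C[C:1]#[CH:6]>>C[c:1]1[s:9][n:2][c:7](-c2ccc(Cl)cc2)[cH:6]1`

The pair shown is made of two reactions of a single class: from left to right as drawn, a 1,3-dipolar cycloaddition of a nitrile sulfide to an alkyne each time.

Same in both the ethoxy member and the methyl member: the left-hand side holds the nitrile sulfide, with the atoms S9, N2 and C7 in a row, a formal plus on N2, a formal minus on S9, and a chlorophenyl ring on C7, its chlorine para to the point of attachment. Beside it stands a terminal alkyne, C1 triple-bonded to C6, with a hydrogen on C6. The right-hand side is one molecule in each case: a five-membered ring running C1, S9, N2, C7, C6 and back to C1, with the chlorophenyl ring on C7 and the hydrogen on C6. Two new bonds, C7-C6 and S9-C1, close that ring. The formal charges on N2 and S9 are gone on that side. C7-N2 and C6-C1 are drawn as triple bonds on the left-hand side and are ring bonds on the right-hand side, so those two triple bonds are gone, while every pair of labelled atoms bonded on the left-hand side stays bonded. The one change between members is the group on C1: an ethoxy group, bound through its oxygen, in the ethoxy member, and a methyl group in the methyl member. C1 is one of the atoms whose bonds change, so the group sits directly on a reacting atom on each side: on the alkyne carbon at the left, on the ring carbon bonded to S9 at the right.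

The four numbers rest on the structures optimised in the gas phase; right-hand side less left-hand side, taken between the separate, relaxed molecules of the two sides: that is either member's reaction energy; which member has the lower, that is the more negative, reaction energy is said only for differences above 1.0 kcal/mol; what is compared throughout is the electronic reaction energy at B3LYP-D3(BJ)/def2-SVP.

In the gas phase the reaction energy of the ethoxy member is -86.8 kcal/mol and that of the methyl member -79.8 kcal/mol; the difference comes to 7.0 kcal/mol, and the lower value belongs to the ethoxy member.

Taken in a conductor-like polarizable continuum model of toluene, the reaction energy is -85.1 kcal/mol in the ethoxy member's case and -78.1 kcal/mol in the methyl member's; the difference comes to 7.0 kcal/mol, and the lower value belongs to the ethoxy member.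

The methyl member's reaction energy less the ethoxy member's equals the energy of an exchange on paper, in which the methyl member's reaction runs forwards and the ethoxy member's backwards.

As the medium changes, the ethoxy member's reaction energy shifts by +1.7 kcal/mol, the methyl member's by +1.7 kcal/mol; the difference is +7.0 kcal/mol both times: unchanged to the tenth.

The count for this class covers 363 pairs built from 281 reactions: by size, reaction energies shift by 1.8 kcal/mol in the median and differences change by 0.2 kcal/mol; eight in ten differences change by no more than 0.6 kcal/mol; for the 186 pairs that can be ranked in the gas phase, the ranking in the conductor-like model of toluene is the same in 176, reversed in none and too close to call in 10; this pair is part of that count.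

For one more pair from the class, the difference in the gas phase is kept as the estimate in the conductor-like model of toluene, with 0.6 kcal/mol either way covering eight cases out of ten; of the 186 ranked pairs the ranking survives in 176; the 0.2 kcal/mol of a difference compares with 1.8 kcal/mol for a reaction energy on its own: at least double; agreement between the two settings is counted; the accuracy of the continuum model is a separate matter.

In this pair the difference is the same to the tenth at both settings, within the rule's 0.6 kcal/mol; and the ethoxy member keeps the lower reaction energy from the gas phase to the conductor-like model of toluene.

How often such an estimate holds was counted on some computed cases of the class; for further cases it may hold less often.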